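The bonds to be made and changed can be read from the labels of `O=[C:7]=[C:1](Br)Br.C[C:9]#[CH:3]>>C[C:9]1=[CH:3][C:1](Br)(Br)[C:7]1=O`: C1-C3 and C7-C9 form, C1-C7 drops to a single bond, and the triple bond C9-C3 becomes a double bond. As drawn, from left to right, this step is a [2+2] cycloaddition of a ketene with an alkyne to a cyclobutenone. Both new bonds join carbon to carbon, and no bond breaks; every atom of the two starting molecules stands in the product. The ketene is dibromoketene. Its carbon C7 carries a double bond to oxygen and a double bond to C1, and has no other substituent. Its carbon C1 carries two bromine atoms and has no hydrogen. The alkyne is propyne. Its carbon C9 bears a methyl group, and its carbon C3 is the terminal alkyne carbon, with one hydrogen. Each molecule offers two adjacent carbons: C1 and C7 from the ketene, C9 and C3 from the alkyne. The drawn product pairs them in this way: the carbon attached to oxygen is joined to the carbon with the methyl group, and the carbon with the two bromine atoms is joined to the carbon with the hydrogen. The new ring in the product has four members, C1, C3, C9 and C7 in that sequence. In it, C1 is a saturated ring carbon with both bromine atoms, C7 is a ketone carbon, and C9 and C3 form the ring alkene, with the methyl group on C9 and the hydrogen on C3. Barriers from the separated molecules, in electronic energy, in the gas phase, on geometries optimised at B3LYP-D3(BJ)/def2-SVP. From B3LYP-D3(BJ)/def2-SVP to B3LYP-D3(BJ)/def2-TZVP this step's barrier goes from 16.8 kcal/mol to 19.3 kcal/mol: by +2.5 kcal/mol. Eight of ten of the 70 steps of its class computed alike show a move between +2.0 kcal/mol and +3.8 kcal/mol, with a median of +2.9 kcal/mol: this step lies inside that span. For a next step of this class computed alike: add the class's median to the barrier at B3LYP-D3(BJ)/def2-SVP and allow for 0.9 kcal/mol: in eight of ten or more of these steps the sum lay that near the barrier at B3LYP-D3(BJ)/def2-TZVP. For this step too the sum came within the allowance: 19.7 kcal/mol, 0.4 kcal/mol from its barrier at B3LYP-D3(BJ)/def2-TZVP; with nothing added the two barriers lie 2.5 kcal/mol apart; this step is one of the 70 steps counted.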